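Start with what sits on the reacting carbons in `O=[C:3]=[CH2:7].c1csc([C:1]#[CH:5])c1>>O=[C:3]1[CH2:7][CH:5]=[C:1]1c1cccs1`. As drawn, from left to right, this step is a [2+2] cycloaddition of a ketene with an alkyne to a cyclobutenone. The ketene on the left, `[CH2:7]=[C:3]=O`, carries no substituent at all. Its central carbon, C3, holds the oxygen on one side and is double-bonded to C7 on the other, and C7 is a methylene end with two hydrogens. The alkyne, `[CH:5]#[C:1]c1cccs1`, is a terminal one. Its end carbon, C5, holds a single hydrogen. Its inner carbon, C1, carries a thiophene ring, joined through the ring carbon next to sulfur. That ring has five members, four carbons and one sulfur, and it is attached directly to the triple bond, with no spacer between them. Neither molecule has any other group attached.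

Now read across the arrow. Two bonds form, and none breaks outright. The methylene end C7 bonds to the hydrogen-bearing alkyne carbon C5, and C7-C5 is a new bond. The carbonyl carbon C3 bonds to the thiophene-bearing carbon C1, and C3-C1 is likewise a new bond. C7-C3 drops to a single bond. C1-C5 drops from a triple to a double bond. The thiophene ring and the carbon-oxygen double bond stay as drawn.

What is new in the product is a four-membered carbon ring, running C3, C7, C5, C1. C3 is now a ring ketone carbon, C7 a ring methylene, and C1-C5 the ring double bond, with the thiophene on C1 and the hydrogen on C5.

Electronic energies in the gas phase, barriers from the separated molecules; both levels on geometries from B3LYP-D3(BJ)/def2-SVP. Between M06-2X/def2-TZVP and ωB97M-V/def2-TZVP this step's barrier moves by -1.4 kcal/mol: from 33.0 kcal/mol to 31.6 kcal/mol. Of its class 70 steps are computed alike: for them that move has a median of -0.8 kcal/mol, and eight of ten lie between -1.5 kcal/mol and +0.3 kcal/mol: this step lies inside that span. For a next step of this class computed alike: add the class's median to the barrier at M06-2X/def2-TZVP and allow for 1.1 kcal/mol: in eight of ten or more of these steps the sum lay that near the barrier at ωB97M-V/def2-TZVP. For this step the sum is 32.2 kcal/mol and the barrier at ωB97M-V/def2-TZVP 31.6 kcal/mol: 0.6 kcal/mol apart, within the allowance; without the median added the miss is 1.4 kcal/mol; this step is one of the 70 steps counted.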